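In `c1(ccc2c(n(-c3ccccc3)n[n:4]c2c1)=O)C(N)=O.[Cl:7][CH2:1]C(=O)NC>>CNC(=O)[CH2:1][n+:4]1c2c(ccc(c2)C(=O)N)c(=O)n(n1)-c1ccccc1.[Cl-:7]`, N4 is a ring nitrogen bonded to a second ring nitrogen and to a carbon of the fused benzene ring. Its six-membered ring also holds a carbonyl carbon and a nitrogen bearing a phenyl group, and a carbamoyl group sits on the benzene ring. C1 is a methylene carbon bonded to Cl7 and to the carbonyl carbon of a methylamide group. The drawing shows a halide displacement at carbon by a pyridine-type ring nitrogen. N4-C1 forms and C1-Cl7 breaks. Both reactants are neutral as drawn, whereas the product ring bears a positive formal charge and the chloride a negative one.

The forecaster reasoned that this separation of charge would be opposed only by the attraction within the developing ion pair. The forecaster judged N4 to be a poor nucleophile in an electron-poor ring. The adjacent amide carbonyl should make C1 a better electrophile than a simple alkyl chloride. The amide hydrogen should also offset part of the cost by orienting toward the departing chloride. The barrier was expected to reflect a balance of these effects. The forecaster pictured a product-like transition state. Chloride would have to be substantially expelled before so poor a nucleophile could bind effectively, and the forming bond should be fairly short.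

The computed saddle point has lengths of 1.85 Å for N4-C1 and 2.44 Å for C1-Cl7 in the transition structure. For the forming bond, the forecast of 1.95 Å for N4-C1 came out 0.10 Å too long. The forecast of 2.36 Å for C1-Cl7 turned out 0.08 Å too short. The two outer pictures supply C1-Cl7 at 1.79 Å at the path's reactant end and N4-C1 at 1.47 Å at the product end. At C1, the calculation yields N4-C1-Cl7 at 174° in the transition structure.

How far has each bond changed? Bond orders (Wiberg) and charges were computed with GFN2-xTB. The saddle point has N4-C1 with a bond order of 0.49 in the transition structure and C1-Cl7 with a bond order of 0.36. Which partner supplies electrons? The substrate has given up charge at the saddle point, and the chloroacetamide has taken up charge at the transition state.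

How high is the step? Energies are gas-phase electronic energy, measured from the two partners' complex, unless noted. The origin of both geometries and energies is OrbMol v2, a neural network potential. This step carries a barrier of 43.1 kcal/mol. The blind forecast of 33.0 kcal/mol for the barrier came out 10.1 kcal/mol too low. The barrier comes from one starting conformer. The potential was trained to match ωB97M-V in def2-TZVPD.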